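I start with the groups that sit next to the metal. Here is the whole step. `[Rh+2:1]<-1<-2<-3<-4([O:6]C(=[O:4])C(C)(C)C)(<-[n:3]5c(cc(C(=O)O)c6cnn(c56)Cc5ccncc5)-c5scc(C)[cH:5]5)<-[c-]5([c]1(C)[c]2([c]4([c]53C)C)C)C>>[Rh+2:1]<-1<-2<-3<-45(<-[c-]6([c]1([c]2(C)[c]3(C)[c]64C)C)C)(<-[O:6]=C(C(C)(C)C)[OH:4])<-[n:3]1c(cc(c2c1n(Cc1ccncc1)nc2)C(=O)O)-c1scc(C)[c:5]15` At the start Rh1 bears pentamethylcyclopentadienyl and pivalate. N3 completes the set, and it belongs to a pyridine ring fused to a pyrazole ring. Behind both geometries and energies stands OrbMol v2, which is a neural network potential. I look along the ligand from N3. A thiophene ring hangs on the carbon beside N3, and its C5 carries H5. That thiophene also carries a methyl group. The pyridine ring bears a carboxylic acid, and a pyridylmethyl group sits on a pyrazole nitrogen. Neither group takes part in the change. On the metal, O6 is the bound oxygen of the carboxylate and O4 is its free oxygen. As drawn, the step is a metalation of an aromatic carbon by rhodium, with the proton passed to a bound carboxylate. By the drawing, Rh1-C5 and H5-O4 form, and C5-H5 breaks. In the end drawing the former H5 sits on O4, and the new acid hangs on Rh1 through O6. A new ring closes through Rh1, N3, the two carbons that join the pyridine and thiophene rings, and C5.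

The drawing gives me connections and leaves the shape open. I take the reactant form, the transition state and the product form in turn. How far is C5 from the metal at the outset? At the start C5 is within reach of Rh1, a contact that is not drawn. Rh1-C5 is 2.52 Å in the reactant form, 2.20 Å in the transition structure and 2.03 Å in the product form. How does H5 travel between C5 and O4? In the reactant form C5-H5 is 1.08 Å, at the saddle point 1.31 Å. At the saddle point H5-O4 is 1.31 Å, in the product form 0.98 Å. At the saddle point the angle C5-H5-O4 comes to 168°. Does N3 stay in place while all this happens? Rh1-N3 measures 2.18 Å in the transition state, against 2.16 Å in the reactant form and 2.16 Å in the product form. What happens at O6? In the reactant form Rh1-O6 is 2.06 Å, at the saddle point 2.11 Å, in the product form 2.16 Å. How do the three atoms around the metal sit? The angle N3-Rh1-C5 runs from 77° in the transition state to 78° in the product form. At the transition state the angle O6-Rh1-C5 comes to 95°.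

What does the climb cost, and where does it end? OrbMol v2 aims to copy ωB97M-V/def2-TZVPD, and a small network taught at this level on like steps corrected its electronic energies. The complex is a singly charged cation, treated without a counterion. The scale is gas-phase electronic energy, from the first minimum. I read an activation barrier of 6.6 kcal/mol. One starting conformer lies behind the barrier. The second minimum sits 9.3 kcal/mol below the first. I also note a barrier that comes to 15.9 kcal/mol for the way back. The electronic energies include no zero-point energy, and a hydrogen moves in this step. Opening the carboxylate chelate comes before this step and is not in the barrier. This is a single step of the cycle, from a complex taken as already formed.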